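In `CC(C)(O)[CH-:4]/[NH+:8]=[N:5]/C`, C4 carries a formal negative charge and one hydrogen, and it is bonded to a carbon that bears two methyl groups and a hydroxyl group. Its other neighbour, N8, carries a formal positive charge and one hydrogen, and is doubly bonded to N5, which bears a methyl group. The partner is the hydrogen molecule `[H][H]`, and the product as drawn is `CC(C)(O)[CH2:4][NH:8][NH:5]C`, an open chain with neither formal charge left. Comparing the two sides, one atom of the hydrogen molecule ends on C4 and the other on N5. Two bonds form, C4-Ha and N5-Hb; one breaks, Hb-Ha; and N8-N5 drops to a single bond. The hydroxyl group and the methyl groups keep their bonds as drawn.

The saddle point of this step and the minima on both sides were optimised at B3LYP-D3(BJ)/def2-SVP, and at the saddle point the reacting atoms form a ring of five atoms. Every other level here is a single point on those geometries. How high is the barrier of this step, and how far does the number differ from one level to another? For all the energies that now enter, barriers are counted from the separated molecules; unless something else is named they are given in electronic energy, in the gas phase, at B3LYP-D3(BJ)/def2-SVP.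

Three other levels are taken up. The one that has the basis set of the geometry's level stands first, and the two that share a basis set with each other come then. In the calculation, going from B3LYP-D3(BJ)/def2-SVP to B3LYP/def2-SVP//B3LYP-D3(BJ)/def2-SVP, in electronic energy in the gas phase, raises the barrier, counted from the separated molecules, by 3.6 kcal/mol. Turning to the next name, going from B3LYP-D3(BJ)/def2-SVP to M06-2X/def2-TZVP//B3LYP-D3(BJ)/def2-SVP, in electronic energy in the gas phase, raises the barrier, counted from the separated molecules, by 4.3 kcal/mol. The third completes the set: going from B3LYP-D3(BJ)/def2-SVP to ωB97M-V/def2-TZVP//B3LYP-D3(BJ)/def2-SVP, in electronic energy in the gas phase, raises the barrier, counted from the separated molecules, by 1.9 kcal/mol.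

What are the barriers themselves, taken in the same order? The calculation's starting figure is a barrier of 18.2 kcal/mol in electronic energy above the separated molecules at B3LYP-D3(BJ)/def2-SVP in the gas phase. The first single point yields a barrier of 21.8 kcal/mol in electronic energy above the separated molecules at B3LYP/def2-SVP//B3LYP-D3(BJ)/def2-SVP in the gas phase. Next comes a barrier of 22.5 kcal/mol in electronic energy above the separated molecules at M06-2X/def2-TZVP//B3LYP-D3(BJ)/def2-SVP in the gas phase. The third single point yields a barrier of 20.1 kcal/mol in electronic energy above the separated molecules at ωB97M-V/def2-TZVP//B3LYP-D3(BJ)/def2-SVP in the gas phase.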